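`CC[N+:2](N)([O-:9])[CH3:3]`

Bond to make, C3-O9; bond to break, C3-N2; the step as drawn is `CC[N+:2](N)([O-:9])[CH3:3]>>CC[N:2](N)[O:9][CH3:3]`. In this step, as in every member of its class, a carbon-oxygen bond forms and a carbon-nitrogen bond breaks; the members are steps that start from one molecule, all from a public data set and recomputed here. For the class it counts which bonds change and which of them share an atom, nothing else in the molecule; no member has more than 10 non-hydrogen atoms.

The reactant is an amine oxide with six non-hydrogen atoms and no ring. Its centre is N2, drawn with a formal positive charge. N2 carries an ethyl group, an amino group, the methyl carbon C3 and the oxygen O9. O9 is bonded to N2 alone and bears the formal negative charge, so the molecule as a whole is neutral. C3 has three hydrogens, and its one bond to a non-hydrogen atom is C3-N2. N2 and O9 are neighbours, which puts C3 and O9 two bonds apart in the reactant. Both changing bonds meet at C3: the methyl group passes from the nitrogen to the oxygen bonded to it, and C3-N2 breaks. In the product the new bond C3-O9 makes a methoxy group on N2; N2 now has three bonds, and neither N2 nor O9 carries a formal charge.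

Barriers from the minimum at the reactant end of the path, in electronic energy, in the gas phase, on geometries optimised at B3LYP-D3(BJ)/def2-SVP. At B3LYP-D3(BJ)/def2-SVP this step's barrier is 61.4 kcal/mol, at ωB97M-V/def2-TZVP 63.0 kcal/mol: a move by +1.6 kcal/mol. Of its class 145 steps are computed alike: for them that move has a median of +0.6 kcal/mol, and eight of ten lie between -2.4 kcal/mol and +2.8 kcal/mol: this step lies inside that span. Here the allowance outweighs the class's median move, +0.6 kcal/mol; take the barrier at B3LYP-D3(BJ)/def2-SVP of a next step computed alike and add the median of its class; the barrier at ωB97M-V/def2-TZVP should lie within 3.0 kcal/mol of that: of the steps counted, eight of ten or more bear that out. If nothing is added, this step's barrier at B3LYP-D3(BJ)/def2-SVP is 1.6 kcal/mol off the one at ωB97M-V/def2-TZVP; the sum with the median, 62.0 kcal/mol, is 1.0 kcal/mol off, within the allowance. The 145 steps counted include this step.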